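`CCOC(=O)[CH-:4][S@+:1](C)[CH2:5][CH:9]=[CH2:2]`

Which bonds change in the step drawn below, between which atoms, and what barrier do two calculations on one set of geometries give it among the steps of its class?

An ethyl ester group and one hydrogen sit on C4, the carbon next to S1, and a methyl group and an allyl chain sit on S1, in the reaction `CCOC(=O)[CH-:4][S@+:1](C)[CH2:5][CH:9]=[CH2:2]>>CCOC(=O)[C@@H:4]([CH2:2][CH:9]=[CH2:5])[S:1]C`.

The step drawn here, read from left to right, is a [2,3]-sigmatropic rearrangement of an allylic sulfonium or ammonium ylide.

The reactant `[CH2:2]=[CH:9][CH2:5][S@@+:1](C)[CH-:4]C(=O)OCC` is one molecule with two formal charges on neighbouring atoms: minus on C4, plus on S1. S1 carries three different carbon groups, namely C4, the methyl group and C5, and its configuration is drawn. The allyl chain runs from S1 through the methylene carbon C5 to the methine carbon C9 and ends at the terminal methylene carbon C2, with the double bond between C9 and C2. C4 and C2 are unbonded in the reactant, and the path between them runs through S1, C5 and C9. The ester group stays on C4 throughout, and the methyl group stays on S1.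

One bond forms and one breaks: C2-C4 forms and C5-S1 breaks. Within the allyl chain, C9-C5 rises to a double bond and C2-C9 drops to a single bond.

The product `[CH2:5]=[CH:9][CH2:2][C@@H:4]([S:1]C)C(=O)OCC` carries no formal charges. Its new bond is C2-C4. C4 now bears the hydrogen, the ester group, the methylthio group and a new allyl chain ending in the terminal methylene carbon C5, and it is a stereocentre with its configuration drawn.

Barriers from the reactant at its lowest located minimum, in electronic energy, in the gas phase, on geometries optimised at B3LYP-D3(BJ)/def2-SVP.

At M06-2X/def2-TZVP this step's barrier is 16.0 kcal/mol, at ωB97M-V/def2-TZVP 17.6 kcal/mol: a move by +1.6 kcal/mol.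

The class's own record, 31 steps computed alike: a median move of +1.0 kcal/mol, eight of ten from +0.5 kcal/mol to +1.5 kcal/mol: this step lies over the upper end of that span.

The barrier at M06-2X/def2-TZVP with the class's median added came within 0.5 kcal/mol of the barrier at ωB97M-V/def2-TZVP in eight of ten or more of these steps: allow for as much on a next step of the class.

For this step the sum did not come within the allowance: 17.0 kcal/mol, 0.6 kcal/mol from its barrier at ωB97M-V/def2-TZVP; taken as it is, the barrier at M06-2X/def2-TZVP misses that at ωB97M-V/def2-TZVP by 1.6 kcal/mol; this step is itself among the 31 steps counted.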